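`O=C(Nc1nn[nH]n1)c1c[c:2]([Br:4])cc(-c2ccccc2)n1.[Cu:3]<-1(<-[n]2c(-c3[n]1ccc(c3)C(C)(C)C)cc(C(C)(C)C)cc2)[N:1]1CCCC1=O`

Both sides of this step keep the pyridine ring with its phenyl group and its tetrazolyl amide, and both keep the five-membered lactam ring on Cu3 through N1. Here is the step:

`O=C(Nc1nn[nH]n1)c1c[c:2]([Br:4])cc(-c2ccccc2)n1.[Cu:3]<-1(<-[n]2c(-c3[n]1ccc(c3)C(C)(C)C)cc(C(C)(C)C)cc2)[N:1]1CCCC1=O>>[Cu:3]<-1([N:1]2C(CCC2)=O)([Br:4])(<-[n]2c(-c3[n]1ccc(C(C)(C)C)c3)cc(cc2)C(C)(C)C)[c:2]1cc(-c2ccccc2)nc(C(Nc2nn[nH]n2)=O)c1`

The change drawn is an oxidative addition of an aryl halide to a neutral copper complex. On the left, C2 of the pyridine ring carries Br4. The amide carbon and the phenyl group sit on the ring carbons flanking the pyridine nitrogen, and C2 lies across the ring from that nitrogen. Neither the tetrazole ring nor the amide touches Cu3 in the drawing, and both keep their hydrogens on nitrogen. The two drawn molecules lie together as one complex at the start. OrbMol v2 (a neural network potential) produced both geometries and energies. The ligands on Cu3 at the start include di-tert-butylbipyridine and a deprotonated pyrrolidinone. In the drawing Cu3-C2 and Cu3-Br4 form, and C2-Br4 breaks.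

The drawing leaves some things open. Which spin state applies here? All three points were treated as singlets. Does the aryl halide already sit on Cu3 at the start, and what does that do to the barrier? At the start the aryl halide lies beside the complex and is not bound to Cu3, so the barrier holds its whole approach. How far along is the break of C2-Br4 at the top? C2-Br4 moves from 1.89 Å in the reactant form to 2.23 Å at the saddle and to 2.90 Å in the product form. How do the new contacts settle? Cu3-C2 passes from 2.02 Å in the transition state to 1.89 Å in the product form. Cu3-Br4 is 2.38 Å at the saddle and 2.31 Å in the product form. What happens at the metal as Br4 swings away from C2? The angle C2-Cu3-Br4 passes from 60° in the transition structure to 87° in the product form. At the transition state the angle N1-Cu3-C2 is 93°, in the product form 84°. Does N1 hold on through all this? Cu3-N1 moves from 1.95 Å at the saddle point to 1.89 Å in the product form.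

On to the energies. OrbMol v2 approximates ωB97M-V/def2-TZVPD, and a small network trained at this level on similar steps corrected the electronic energies. Zero-point energy is left out of the electronic energies. Counting starts at the starting minimum, with gas-phase electronic energy. This step carries a barrier that comes to 29.7 kcal/mol. The start is one located arrangement of the partners, in one conformer, which need not be the lowest. The end lies 22.8 kcal/mol above the start. That leaves 6.9 kcal/mol for the reverse step. One nitrogen of the chelating ligand is held only loosely by copper once this step has ended.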